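What does this step do to each atom, and what can I read from the drawing alone? Let us take it slowly, beginning with the groups at the reacting atoms in the reaction as drawn: `CO[C:2]1=[CH:3][CH:1]=[CH:4]CC1.N#C[C:9]#[C:6]C#N>>CO[C@:2]12CC[C@H:4]([CH:1]=[CH:3]1)[C:6](C#N)=[C:9]2C#N`. As drawn, from left to right, this step is a Diels-Alder reaction with an alkyne as the dienophile.

On the left stands a six-membered ring with two double bonds, C2-C3 and C1-C4, joined through the single bond C3-C1. C2 and C4 are the two ends of this diene. C2 carries a methoxy group and a ring methylene; C4 carries one hydrogen and the other ring methylene, and those two methylene carbons are bonded to each other. The partner is the alkyne C9-C6, and each of its two carbons carries a cyano group.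

On the right stands one bicyclic molecule. The new bonds are C2-C9 and C4-C6. C3-C1 rises to a double bond, while C2-C3 and C1-C4 each drop to a single bond. C9-C6, a triple bond on the left, is a double bond on the right. Three bridges now link C2 and C4: C3 with C1, C9 with C6, and the two methylene carbons. C2 is bonded to the methoxy oxygen and three carbons, C4 to one hydrogen and three carbons.

Reaction energies are differences between the separate, relaxed molecules of the two sides; the energies are electronic, in the gas phase; one set of geometries, optimised at B3LYP-D3(BJ)/def2-SVP, serves both levels. This step's reaction energy reads -36.9 kcal/mol at B3LYP/def2-SVP and -47.9 kcal/mol at B3LYP-D3(BJ)/def2-SVP; the shift is -11.0 kcal/mol. In this class, with 393 steps counted, the median shift is -9.3 kcal/mol and eight of ten fall between -11.8 kcal/mol and -7.0 kcal/mol; among those counted, this step lies inside that span. For a further step of this class, its reaction energy at B3LYP/def2-SVP less 9.3 kcal/mol stands for the one at B3LYP-D3(BJ)/def2-SVP, give or take 2.5 kcal/mol (how far that span reaches from its median); the margin is on the shift between the two levels alone, not on how accurate either level is. Applied to this step, the rule turns -36.9 kcal/mol into -46.2 kcal/mol (less 9.3 kcal/mol); the value computed at B3LYP-D3(BJ)/def2-SVP is -47.9 kcal/mol; the difference, 1.7 kcal/mol, is inside the margin; without the median shift the two values lie 11.0 kcal/mol apart.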